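`[CH:8]#[N+:9][S-:4].c1csc([CH:7]=[O:3])c1>>c1csc([C@H:7]2[S:4][N:9]=[CH:8][O:3]2)c1`

`C[C:8]#[N+:9][S-:4].c1csc([CH:7]=[O:3])c1>>C[C:8]1=[N:9][S:4][C@H:7](c2cccs2)[O:3]1`

The two reactions drawn here belong to one class: read from left to right, each is a 1,3-dipolar cycloaddition of a nitrile sulfide to a carbonyl group.

Same in both: the aldehyde partner, a thiophene ring carrying a formyl group on the ring carbon next to the ring sulfur. C7 is the formyl carbon and O3 its oxygen. Same too is the reacting core of the nitrile sulfide: C8 triple-bonded to N9, N9 bonded to S4, drawn with a positive charge on N9 and a negative one on S4. Bond changes, for both members: C8-O3 forms and S4-C7 forms. O3-C7 drops to a single bond, and C8-N9 goes from triple to double as drawn. No bond is lost outright, and the thiophene ring stays as drawn.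

The one group that differs sits on C8: a hydrogen atom in the hydrogen member, a methyl group in the methyl member. It stands directly on a reacting atom, one that takes on a new bond.

Each product is a neutral five-membered ring of oxygen, sulfur, nitrogen and two carbons, with the thiophene ring on the carbon between oxygen and sulfur. The other ring carbon, bonded to oxygen and nitrogen, keeps the varied group.

The two barriers have one kind of zero: the separated molecules; the numbers compared are electronic energies in the gas phase; a gap is called only where it is larger than 1.0 kcal/mol; the energies at both levels rest on the geometries optimised at B3LYP-D3(BJ)/def2-SVP.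

At M06-2X/def2-TZVP, the hydrogen member has a barrier of 9.3 kcal/mol and the methyl member one of 6.8 kcal/mol; between the two lies a gap of 2.5 kcal/mol, the methyl member being the lower.

At ωB97M-V/def2-TZVP the calculation gives 8.0 kcal/mol for the hydrogen member and 5.0 kcal/mol for the methyl member; the methyl member's is the lower by 3.0 kcal/mol.

From M06-2X/def2-TZVP to ωB97M-V/def2-TZVP the hydrogen member's barrier moves by -1.3 kcal/mol and the methyl member's by -1.8 kcal/mol: the gap (the methyl member's barrier less the hydrogen member's) goes from -2.5 kcal/mol to -3.0 kcal/mol and so moves by 0.5 kcal/mol.

Across 31 counted pairs of 31 reactions in this class, a barrier's move has a median size of 1.9 kcal/mol, a gap's move one of 0.4 kcal/mol, and eight of ten gaps move by no more than 0.6 kcal/mol; of the 25 pairs whose gap is called at M06-2X/def2-TZVP, the order is kept at ωB97M-V/def2-TZVP by 25, turned round by none and too close to call for none; the count holds this pair too.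

If a further pair of this class is in question, what the gap is at M06-2X/def2-TZVP serves as the estimate at ωB97M-V/def2-TZVP, and 0.6 kcal/mol is what eight of ten keep within; against a gap's 0.4 kcal/mol, a barrier's own median move is 1.9 kcal/mol: twice as much or more; these numbers leave aside how near either level comes to the truth.

Worked on this pair: a move of 0.5 kcal/mol, within the 0.6 kcal/mol that eight of ten keep; the pair's order holds: the methyl member has the lower barrier at M06-2X/def2-TZVP and at ωB97M-V/def2-TZVP.

How often such an estimate holds was counted on some computed cases of the class; for further cases it may hold less often.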